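What the forecaster could see were the structures, the bonds that change, the level and the medium; what it could not see was any number of the calculation. The structures are these: `c1ccc([C:9]#[N+:7][S-:6])cc1.Fc1ccccc1[C:5]#[CH:2]>>Fc1ccccc1-[c:5]1[s:6][n:7][c:9](-c2ccccc2)[cH:2]1`. As drawn, from left to right, this step is a 1,3-dipolar cycloaddition of a nitrile sulfide to an alkyne. Partner A is `[S-:6][N+:7]#[C:9]c1ccccc1`, which bears S6, N7 and C9, and partner B is `[CH:2]#[C:5]c1ccccc1F`, which bears C2 and C5.

Start with the drawing, since anyone can read it. C9 bears a phenyl ring, C5 bears the fluorophenyl ring, and C2 carries a hydrogen. The new bonds are C9-C2 and S6-C5. The drawn product holds a five-membered ring. None of this tells how high the step stands, how wide the two contacts are at its saddle point, or how much of the way the system has travelled by then. Those three things have to be known.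

The forecaster thought this dipole reactive, and it reasoned that the climb from the complex of the two partners should be easy. It reasoned that the step would run strongly downhill and that the transition state would therefore be early. The forecaster thought sulfur large, and it reasoned that the bond to sulfur should be long in the end. It expected the S6-C5 contact to stay clearly wider than the C9-C2 contact at that point. The forecaster argued that the fluorophenyl ring on C5 would keep sulfur further out, and that the open terminal carbon C2 would let the other contact come closer. It guessed one length for each contact.

Now the calculation. What connects the two ends of the path? The path runs in one stage, through a saddle point with a single imaginary frequency of 374i cm-1. Which atoms move in that mode? Of the stretching of the two forming bonds in the imaginary mode, C9-C2 makes up 84%.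

How wide are the contacts at that saddle point? The optimised structure has a C9-C2 distance of 2.22 Å at the transition state. The forecast of 2.25 Å for C9-C2 turned out 0.03 Å too long, which counts as a hit. Across the sulfur contact the same structure has an S6-C5 distance of 2.92 Å. The forecast of 2.55 Å for S6-C5 turned out 0.37 Å too short. A distance means something only beside its end point, and the product has a C9-C2 distance of 1.43 Å at the product end of the path and an S6-C5 distance of 1.75 Å.

How far has each bond come? That depends on the measure. The bond orders are of Wiberg's kind, in the IAO basis and the charges are IAO charges, at B3LYP-D3(BJ)/def2-SVP. The bond order of S6-C5 at the transition state, 0.16, is smaller than that of C9-C2, 0.26. Inside the partners, the saddle point keeps a C9-N7 bond order of 2.14 at the transition state and a C2-C5 bond order of 2.57. Set against the whole path, C9-C2 has made 21% of its change in bond order, and S6-C5 has made 14% of its change in bond order. The two forming bonds have made 18% of their change in bond order on average, and the blind forecast that the transition state would be early holds: the saddle point is early.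

Does charge pass between the partners by this point? Partner A has given up 0.04 e of charge at the transition state, and partner B has taken up 0.04 e of charge at the transition state. What do the frontier orbitals offer across the pair? The calculation places a gap of 4.5 eV from the HOMO of partner A to the LUMO of partner B at B3LYP-D3(BJ)/def2-SVP, beside a gap of 4.7 eV from the HOMO of partner B to the LUMO of partner A at B3LYP-D3(BJ)/def2-SVP.

That leaves the energies, and they need a convention. What follows is electronic energy at ωB97M-V/def2-TZVP on geometries from B3LYP-D3(BJ)/def2-SVP in the gas phase, with each barrier counted from the complex of the two partners, wherever nothing else is named. What separates the two ends of the path? Between them stands a -79.9 kcal/mol reaction energy at ωB97M-V/def2-TZVP//B3LYP-D3(BJ)/def2-SVP in the gas phase, in electronic energy, between the minima at the two ends of the path. What does it cost to bring the partners into the shape of the saddle point? The electronic distortion energy of partner A at B3LYP-D3(BJ)/def2-SVP in the gas phase, 12.2 kcal/mol, is larger than that of partner B, 6.5 kcal/mol. Against that cost stands the attraction of the two distorted partners. The 12.2 kcal/mol of electronic energy to distort partner A, the 6.5 kcal/mol of electronic energy to distort partner B and the electronic interaction energy of -12.1 kcal/mol between them add up to the barrier of 6.6 kcal/mol in electronic energy above the separated molecules at B3LYP-D3(BJ)/def2-SVP in the gas phase.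

One question remains: how high is the climb from the complex itself? The calculation arrives at an 18.1 kcal/mol barrier at ωB97M-V/def2-TZVP//B3LYP-D3(BJ)/def2-SVP in the gas phase, in electronic energy, above the complex of the two partners. The blind forecast of 13.0 kcal/mol for the barrier in electronic energy above the complex of the two partners at ωB97M-V/def2-TZVP//B3LYP-D3(BJ)/def2-SVP in the gas phase turned out 5.1 kcal/mol too low.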